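Can you walk me through what happens to this ring, bond by bond, and tell me how hard it is to open?

Gladly. Begin with the drawing: `C[C:1]1=[C:10](c2cccc(Cl)c2)[O:6][C:3](=[O:7])[C:5]1=[O:9]>>C[C:1]([C:10](c1cccc(Cl)c1)=[O:6])=[C:5]=[O:9].[C-:3]#[O+:7]`. The reactant, `C[C:1]1=[C:10](c2cccc(Cl)c2)[O:6][C:3](=[O:7])[C:5]1=[O:9]`, is a five-membered ring. Going round it you meet C1, C10, O6, C3 and C5, and then C1 again. C1 carries a methyl group and is double-bonded to C10. C10 carries the aryl ring, a phenyl with a chlorine in the meta position, and its other ring neighbour is the oxygen O6. O6 links C10 to C3. C3 bears the carbonyl oxygen O7, and its neighbour C5 bears the carbonyl oxygen O9, which puts two carbonyl carbons side by side in the ring. C5 closes the ring back to C1.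

On the right of the arrow stand two molecules. One is `C[C:1](=[C:5]=[O:9])[C:10](=[O:6])c1cccc(Cl)c1`, which keeps the methyl group, the aryl ring and the oxygens O6 and O9. The other is `[C-:3]#[O+:7]`, built from C3 and O7 alone. Now compare the two sides. Two bonds break, O6-C3 and C3-C5, and they are the two ring bonds to C3. Then O6-C10 rises to a double bond, C5-C1 rises to a double bond, C3-O7 rises to a triple bond, and C1-C10 drops to a single bond.

The step drawn here, read from left to right, is a loss of carbon monoxide from a furan-2,3-dione to an alpha-oxoketene.

What would one foresee from the structures alone? The forecaster reasoned that a bond between two carbonyl carbons should be weak, and it expected C3-C5 to stretch first. The forecaster thought that O6 would hold on to C3 longer, until O6 had started its new carbonyl with C10. The forecaster pictured a single barrier with two stages: a transition state marked by C3-C5 rupture, then a later phase in which O6-C3 would give way. The forecaster judged that the transition state would sit centrally, midway between reactant and product, because C3-C5 should already have lengthened while O6-C3 would only be starting to respond. The forecaster reasoned that the aryl group on C10 and the methyl group on C1 should ease the barrier, while the loss of the ring and the building of the ketene should still make it costly.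

Now to the calculation. The level is B3LYP-D3(BJ)/def2-SVP in the gas phase and the energies are given in electronic energy, unless something else is named; a barrier is counted from the minimum at the reactant end of the path. The bond orders are of Wiberg's kind, in the IAO basis and the charges are IAO charges.

Keep your eye on the two ring bonds to C3, O6-C3 and C3-C5, and read the length and the bond order of each as we go. Where do they stand on the way up the barrier? At 50% of the stretch of the path in which the bonds change the electronic energy at B3LYP-D3(BJ)/def2-SVP in the gas phase is 35.3 kcal/mol above the minimum at the reactant end of the path, with O6-C3 at 2.09 Å (bond order 0.24), C3-C5 at 2.09 Å (0.35). In the drawing each of these two is a plain single bond.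

And where is the top of the climb? The transition state lies at 54% of the stretch of the path in which the bonds change. For the place of the summit on the path, the blind forecast that the transition state would be central does not hold: judged by how far the bond changes have come, the transition state is late.

How high is that summit? The climb comes out as a barrier of 35.4 kcal/mol in electronic energy above the minimum at the reactant end of the path at B3LYP-D3(BJ)/def2-SVP in the gas phase. Beside it stands a barrier of 32.9 kcal/mol in electronic energy above the minimum at the reactant end of the path at ωB97M-V/def2-TZVP//B3LYP-D3(BJ)/def2-SVP in the gas phase. Regarding the height, the blind forecast of 32.0 kcal/mol for the barrier in electronic energy above the minimum at the reactant end of the path at B3LYP-D3(BJ)/def2-SVP in the gas phase was 3.4 kcal/mol too low.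

Now the question you raised, bond by bond: do O6-C3 and C3-C5 change together, or one after the other? Each bond has its own marker on the path. O6-C3 reaches half of its change at 26% of the stretch of the path in which the bonds change, and C3-C5 reaches half of its change at 43% of that stretch. As to the sequence, the blind forecast that C3-C5 would change before O6-C3 along the path does not hold: along the path O6-C3 changes before C3-C5. The forecast that the path would run in two stages does not hold: the path runs in one stage.

Now cross the top and read the same two bonds once more, on the other side of the summit. At 98% of the stretch of the path in which the bonds change the electronic energy at B3LYP-D3(BJ)/def2-SVP in the gas phase is 31.2 kcal/mol above the minimum at the reactant end of the path, with O6-C3 at 2.47 Å (bond order 0.07), C3-C5 at 2.69 Å (0.05). The point at 98% of that stretch is not the path's end: its energy stands 6.1 kcal/mol above the minimum at the product end of the path. The calculation gives a reaction energy in electronic energy between the minima at the two ends of the path at B3LYP-D3(BJ)/def2-SVP in the gas phase that comes to 25.1 kcal/mol. This step's reaction energy is better taken from ωB97M-V/def2-TZVP, which on the same geometries gives +16.9 kcal/mol.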